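Let us begin with what the forecaster had in front of it: the two structures, the bonds that change, and what was asked. It had no number from the calculation, whether energy, length or bond order. We write the step on the board: `COC(=O)[N:5]=[N+:3]=[N-:1].c1coc([C:7]#[CH:6])c1>>COC(=O)[n:5]1[n:3][n:1][c:7](-c2ccco2)[cH:6]1`.

The step drawn here, read from left to right, is a 1,3-dipolar cycloaddition of an azide to an alkyne.

Partner A is `COC(=O)[N:5]=[N+:3]=[N-:1]`, which bears N1, N3 and N5, and partner B is `[CH:6]#[C:7]c1ccco1`, which bears C6 and C7. Let us read the drawing slowly. In partner A, N5 carries the ester group, N3 stands in the middle of the chain of three nitrogens, and N1 is its free end. In partner B, C6 is the terminal carbon with its hydrogen, and C7 carries the furan ring. Two bonds form, N5-C6 and N1-C7. The product has a five-membered ring with three nitrogens in a row.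

Now we follow the forecaster. The forecaster reasoned that the ester group on N5 would draw electron density out of the azide and lower its frontier orbitals. It expected the furyl ring on C7 to donate into the alkyne and raise its occupied orbital, with the largest coefficient on C6. The forecaster concluded that N5-C6 should be the shorter of the two new bonds at the transition state and that N1-C7 should be the longer. The forecaster thought that bending the alkyne and the azide would cost energy. It reasoned that the ester group and the furyl ring would both help, and it expected a barrier below that of unactivated partners. The forecaster judged that the new bonds would still be long at the transition state and that the transition state would be early.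

Now we turn to the saddle point itself. The optimised structure carries a single imaginary frequency of 347i cm-1. Take N5-C6. The calculation has N5-C6 at 2.17 Å at the transition state, and the forecast of 2.15 Å for N5-C6 is 0.02 Å shorter than the calculated value and counts as a hit. The path ends with N5-C6 at 1.37 Å at the product end of the path. Now the other new bond. Next comes N1-C7 at 2.24 Å at the transition state, and the forecast of 2.35 Å for N1-C7 is 0.11 Å longer than the calculated value and counts as a hit. The path ends with N1-C7 at 1.38 Å at the product end of the path. In the motion across the saddle point, N5-C6 makes up 32% of the stretching of the two forming bonds in the imaginary mode and N1-C7 makes up 68% of the stretching of the two forming bonds in the imaginary mode.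

How far have the bonds come? We need one definition on the board: by bond order is meant the Wiberg bond order in the IAO basis, by charge the IAO charge, at B3LYP-D3(BJ)/def2-SVP. Among the bonds of the two partners, the saddle point has a bond order of 2.20 for N3-N1 at the transition state and a bond order of 2.44 for C6-C7. The bond order of N5-C6 at the transition state, 0.27, and that of N1-C7, 0.27, are about the same. The two forming bonds have made 22% of their change in bond order on average at the transition state. The blind forecast that the transition state would be early holds: this is an early transition state.

That leaves the energies, and we fix the convention before writing any of them down. The setting, unless another is named: free energy (harmonic, 1 atm), ωB97M-V/def2-TZVP//B3LYP-D3(BJ)/def2-SVP, the gas phase, with a barrier measured from the complex of the two partners. What does it cost to bring each partner into its saddle-point shape? The electronic distortion energy of partner B at B3LYP-D3(BJ)/def2-SVP in the gas phase, 7.7 kcal/mol, is smaller than that of partner A, 18.4 kcal/mol. Against that cost we set an electronic interaction energy of -13.0 kcal/mol between the two distorted partners at the transition state at B3LYP-D3(BJ)/def2-SVP in the gas phase. The 18.4 kcal/mol of electronic energy to distort partner A, the 7.7 kcal/mol of electronic energy to distort partner B and the electronic interaction energy of -13.0 kcal/mol between them add up to the barrier of 13.1 kcal/mol in electronic energy above the separated molecules at B3LYP-D3(BJ)/def2-SVP in the gas phase. The step as a whole comes with a -55.1 kcal/mol reaction energy at ωB97M-V/def2-TZVP//B3LYP-D3(BJ)/def2-SVP in the gas phase, in free energy (harmonic, 1 atm), between the minima at the two ends of the path. Then we write up a barrier of 26.5 kcal/mol at ωB97M-V/def2-TZVP//B3LYP-D3(BJ)/def2-SVP in the gas phase, in free energy (harmonic, 1 atm), above the complex of the two partners. The blind forecast of 24.0 kcal/mol for the barrier in free energy (harmonic, 1 atm) above the complex of the two partners at ωB97M-V/def2-TZVP//B3LYP-D3(BJ)/def2-SVP in the gas phase lies 2.5 kcal/mol under the calculated value.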